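`CC(=O)C(C)(C)[c:9]1[n:2][s:6][c:8](=O)[o:1]1>>CC(=O)C(C)(C)[C:9]#[N+:2][S-:6].O=[C:8]=[O:1]`

`CC(=O)OCC(C)(C)[c:9]1[n:2][s:6][c:8](=O)[o:1]1>>CC(=O)OCC(C)(C)[C:9]#[N+:2][S-:6].O=[C:8]=[O:1]`

The pair shown is made of two reactions of a single class: from left to right as drawn, a loss of carbon dioxide from a 1,3,4-oxathiazol-2-one to a nitrile sulfide each time.

The single change between the two structures is one group: an acetyl group in the acetyl member, an acetoxymethyl group in the acetoxymethyl member. On the left-hand side of each reaction stands one molecule, a five-membered ring of O1, C9, N2, S6 and C8, with a carbonyl oxygen outside the ring on C8 and a quaternary carbon bearing two methyl groups on C9. On the right-hand side stand two molecules: carbon dioxide, which holds C8, O1 and the carbonyl oxygen, and an open chain of C9, N2 and S6, drawn with a positive formal charge on N2 and a negative one on S6. The bond changes are the same in both reactions. C9-O1 breaks, and S6-C8 breaks. C8-O1 rises to a double bond, and C9-N2 is drawn as a triple bond on the right-hand side. The changed group is attached to the quaternary carbon on both sides of each reaction, through its carbonyl carbon in the acetyl member and through its methylene carbon in the acetoxymethyl member. That quaternary carbon is bonded to C9, so the group stands next to an atom whose bonds change and on none of those atoms itself.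

Structures are not part of the comparison: reactants and products are the gas-phase ones in both media; the level B3LYP-D3(BJ)/def2-SVP and electronic energy are common to the four reaction energies; which member has the lower, that is the more negative, reaction energy is said only for differences above 1.0 kcal/mol; either member's reaction energy is a difference between the separate, relaxed molecules of the two sides: right-hand side less left-hand side.

The acetyl member's reaction energy in the gas phase amounts to 16.4 kcal/mol, the acetoxymethyl member's to 17.5 kcal/mol: a difference of 1.1 kcal/mol, and the acetyl member lies lower.

In a conductor-like polarizable continuum model of acetonitrile, 13.7 kcal/mol is computed as the reaction energy of the acetyl member, 14.9 kcal/mol as that of the acetoxymethyl member; the two differ by 1.2 kcal/mol, with the acetyl member the lower.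

The acetoxymethyl member's reaction energy less the acetyl member's equals the energy of an exchange on paper, in which the acetoxymethyl member's reaction runs forwards and the acetyl member's backwards.

Between the gas phase and the conductor-like model of acetonitrile the shifts in reaction energy are -2.7 kcal/mol for the acetyl member, -2.6 kcal/mol for the acetoxymethyl member; with its sign, the difference is +1.1 kcal/mol before and +1.2 kcal/mol after the change, 0.1 kcal/mol apart.

For 189 pairs from 157 reactions of the class, the median shift of a reaction energy is 2.4 kcal/mol in size, the median change of a difference 0.3 kcal/mol; eight in ten differences change by 0.8 kcal/mol or less; a lower member is named in the gas phase in 50 pairs; in the conductor-like model of acetonitrile that member stays lower in 33, gives way in none, and the call is too close in 17; this pair was itself counted.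

Looking ahead to the next pair of this class, the difference in the gas phase is kept as the estimate in the conductor-like model of acetonitrile, with 0.8 kcal/mol either way covering eight cases out of ten; the ranking is kept in 33 of 50 ranked pairs; the 0.3 kcal/mol of a difference compares with 2.4 kcal/mol for a reaction energy on its own: at least double; what is measured is the change of medium, not the error of the continuum model.

The rule, applied to this pair, misses by 0.1 kcal/mol, within the 0.8 kcal/mol allowed; the ranking is the same both times: the acetyl member lies lower in the gas phase and in the conductor-like model of acetonitrile.

How often such an estimate holds was counted on some computed cases of the class; for further cases it may hold less often.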